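`C[Si](C)(C)O[CH2:8][C:5][Cl:4]`

One position varies in this series, the group on C8, and twelve groups are tried there: trimethylsiloxy, 4-bromophenyl, isopropoxy, benzyl, methoxymethyl, trifluoromethyl, 4-(methoxycarbonyl)phenyl, 2-furyl, methyl, trifluoromethoxy, dimethoxymethyl and pentafluorophenyl. What can be known before any calculation? Only what the drawings hold. Take one member as drawn: `C[Si](C)(C)O[CH2:8][C:5][Cl:4]>>C[Si](C)(C)O/[CH:8]=[CH:5]\[Cl:4]`. C5 carries chlorine and is bonded to C8, and C8 carries H8 and the varying group. Every member has this same open chain of two carbons. The bond H8-C5 forms, the bond H8-C8 breaks, and C8-C5 rises to a double bond. H8 moves from C8 to the neighbouring C5, and the varying group stays bonded to C8, a reacting atom in every member.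

What differs as drawn is the atom through which the group is joined to C8. Oxygen joins it in the trimethylsiloxy, isopropoxy and trifluoromethoxy members, as in `FC(F)(F)OC[C]Cl`. A ring carbon joins it in the 4-bromophenyl, 4-(methoxycarbonyl)phenyl, pentafluorophenyl and 2-furyl members, as in `Cl[C]Cc1ccco1`. A carbon outside any ring joins it in the methyl, benzyl, methoxymethyl, dimethoxymethyl and trifluoromethyl members, as in `FC(F)(F)C[C]Cl`. Do members with the same joining atom share a barrier height? That question stays open for the calculation.

How high is the climb, then? Energies are given in electronic energy at ωB97M-V/def2-TZVP//B3LYP-D3(BJ)/def2-SVP in the gas phase, unless something else is named, and a barrier is counted from the minimum at the reactant end of the path. Where does the series begin and end? The lowest barriers in electronic energy above the minimum at the reactant end of the path at ωB97M-V/def2-TZVP//B3LYP-D3(BJ)/def2-SVP in the gas phase in the series are about the same: 3.9 kcal/mol for the isopropoxy member and 4.9 kcal/mol for the trimethylsiloxy member. The highest barrier in electronic energy above the minimum at the reactant end of the path at ωB97M-V/def2-TZVP//B3LYP-D3(BJ)/def2-SVP in the gas phase in the series is 16.0 kcal/mol, for the trifluoromethyl member. Between them lies a range of 12.1 kcal/mol between the lowest and the highest value of the barrier in electronic energy above the minimum at the reactant end of the path at ωB97M-V/def2-TZVP//B3LYP-D3(BJ)/def2-SVP in the gas phase in the series. Nine members remain to be placed. Of the groups joined through a carbon outside any ring, the barrier in electronic energy above the minimum at the reactant end of the path at ωB97M-V/def2-TZVP//B3LYP-D3(BJ)/def2-SVP in the gas phase for the benzyl member, 7.8 kcal/mol, and that for the methoxymethyl member, 8.6 kcal/mol, are about the same. For a ring group beside such a group, the barrier in electronic energy above the minimum at the reactant end of the path at ωB97M-V/def2-TZVP//B3LYP-D3(BJ)/def2-SVP in the gas phase for the 2-furyl member, 8.0 kcal/mol, and that for the methyl member, 7.9 kcal/mol, are about the same. For a further pair of that kind, the barrier in electronic energy above the minimum at the reactant end of the path at ωB97M-V/def2-TZVP//B3LYP-D3(BJ)/def2-SVP in the gas phase for the dimethoxymethyl member, 11.5 kcal/mol, is lower than that for the pentafluorophenyl member, 13.0 kcal/mol. One group on oxygen remains, and the calculation gives it a 9.2 kcal/mol barrier in electronic energy above the minimum at the reactant end of the path at ωB97M-V/def2-TZVP//B3LYP-D3(BJ)/def2-SVP in the gas phase for the trifluoromethoxy member. Of the ring groups, the bromine-bearing one comes with a 10.2 kcal/mol barrier in electronic energy above the minimum at the reactant end of the path at ωB97M-V/def2-TZVP//B3LYP-D3(BJ)/def2-SVP in the gas phase for the 4-bromophenyl member. The ester-bearing one comes with a 10.9 kcal/mol barrier in electronic energy above the minimum at the reactant end of the path at ωB97M-V/def2-TZVP//B3LYP-D3(BJ)/def2-SVP in the gas phase for the 4-(methoxycarbonyl)phenyl member.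

A barrier is one number for a whole motion. What has to be known next is where H8 stands at the top of the climb, measured to C5, the atom receiving it. The groups on oxygen give H8-C5 at 1.49 Å at the transition state of the trimethylsiloxy member, H8-C5 at 1.48 Å at the transition state of the isopropoxy member and H8-C5 at 1.40 Å at the transition state of the trifluoromethoxy member. The ring groups give H8-C5 at 1.40 Å at the transition state of the 4-bromophenyl member, H8-C5 at 1.42 Å at the transition state of the 2-furyl member and H8-C5 at 1.34 Å at the transition state of the pentafluorophenyl member. To these comes H8-C5 at 1.37 Å at the transition state of the 4-(methoxycarbonyl)phenyl member. The groups joined through a carbon outside any ring give H8-C5 at 1.35 Å at the transition state of the methyl member, H8-C5 at 1.36 Å at the transition state of the benzyl member and H8-C5 at 1.35 Å at the transition state of the methoxymethyl member. To these come H8-C5 at 1.33 Å at the transition state of the dimethoxymethyl member and H8-C5 at 1.34 Å at the transition state of the trifluoromethyl member. Does the H8-C5 distance at the transition state go along with the barrier? Among the twelve members, in thirty of the thirty-five pairs that differ in both, the lower barrier in electronic energy above the minimum at the reactant end of the path at ωB97M-V/def2-TZVP//B3LYP-D3(BJ)/def2-SVP in the gas phase goes with the longer H8-C5 distance at the transition state, in the other five with the shorter; in twenty further pairs the barrier differs though that distance does not.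

The next thing to ask is how far the changing bonds have come. The bond orders are of Wiberg's kind, in the IAO basis, at B3LYP-D3(BJ)/def2-SVP. Take the groups on oxygen: on average the two forming and breaking bonds stand at 32% of their change in bond order at the transition state of the trimethylsiloxy member; on average the two forming and breaking bonds stand at 32% of their change in bond order at the transition state of the isopropoxy member; on average the two forming and breaking bonds stand at 40% of their change in bond order at the transition state of the trifluoromethoxy member. Now the ring groups: on average the two forming and breaking bonds stand at 39% of their change in bond order at the transition state of the 4-bromophenyl member; on average the two forming and breaking bonds stand at 38% of their change in bond order at the transition state of the 2-furyl member; on average the two forming and breaking bonds stand at 43% of their change in bond order at the transition state of the 4-(methoxycarbonyl)phenyl member. With them goes the fourth: on average the two forming and breaking bonds stand at 46% of their change in bond order at the transition state of the pentafluorophenyl member. Then the remaining groups: on average the two forming and breaking bonds stand at 44% of their change in bond order at the transition state of the methyl member; on average the two forming and breaking bonds stand at 44% of their change in bond order at the transition state of the benzyl member; on average the two forming and breaking bonds stand at 44% of their change in bond order at the transition state of the methoxymethyl member. The list closes with two more: on average the two forming and breaking bonds stand at 45% of their change in bond order at the transition state of the trifluoromethyl member, and on average the two forming and breaking bonds stand at 46% of their change in bond order at the transition state of the dimethoxymethyl member.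

A mean can hide a difference between its two bonds. Which of H8-C8 and H8-C5 has come further in the trimethylsiloxy member? H8-C8 and H8-C5 are about equally far along at the transition state of the trimethylsiloxy member. For the two other groups on oxygen, at the transition state of the isopropoxy member, H8-C8 and H8-C5 are about equally far along, and at the transition state of the trifluoromethoxy member, H8-C8 and H8-C5 are about equally far along. And how do two members stand on the path? The transition state of the trimethylsiloxy member is early, and the transition state of the trifluoromethyl member is central. Does the mean share of bond change at the transition state go along with the barrier? Among the twelve members, in every pair that differs in both, the lower barrier in electronic energy above the minimum at the reactant end of the path at ωB97M-V/def2-TZVP//B3LYP-D3(BJ)/def2-SVP in the gas phase goes with the smaller mean share of their change in bond order that the two forming and breaking bonds have made at the transition state; in twenty-seven further pairs the barrier differs though that share does not.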